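Do the two new carbon-carbon bonds of this ring close at one pace, or does one close in advance of the other? The step as drawn is `O=[C:5]=[C:9](F)F.C[C:2]#[C:3]c1ccoc1>>C[C:2]1=[C:3](c2ccoc2)[C:9](F)(F)[C:5]1=O`. The step drawn here, read from left to right, is a [2+2] cycloaddition of a ketene with an alkyne to a cyclobutenone. Partner A is `O=[C:5]=[C:9](F)F`, which bears C5 and C9, and partner B is `C[C:2]#[C:3]c1ccoc1`, which bears C2 and C3.

In partner A, C5 carries the oxygen and is doubly bonded to C9, which bears both fluorines. In partner B, the triple bond joins C2, which bears the methyl group, to C3, which bears the furan ring. Two bonds form, C9-C3 and C5-C2. C9-C5 drops to a single bond, and C2-C3 ends as a double bond. The product holds a four-membered ring.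

What do the two contacts look like at the saddle point? The optimised structure has lengths of 2.85 Å for C9-C3 and 2.03 Å for C5-C2 at the transition state. The product end of the path has C9-C3 measuring 1.52 Å at the product end of the path and C5-C2 measuring 1.49 Å.

Here by bond order is meant the Wiberg bond order in the IAO basis, by charge the IAO charge, at B3LYP-D3(BJ)/def2-SVP. The transition state has C9-C3 with a bond order of 0.05 at the transition state and C5-C2 with a bond order of 0.31. For the bonds drawn as multiple in the partners, the same structure has C9-C5 with a bond order of 1.53 and C2-C3 with a bond order of 2.39. C9-C3 has made 5% of its change in bond order, while C5-C2 has made 29% of its change in bond order.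

Where does this saddle point lie between reactant and product? On average the two forming bonds stand at 17% of their change in bond order, and this is an early transition state. As for the sequence, along the path C9-C3 lags behind C5-C2, and the path runs in two stages through a single transition state, with no minimum between them.

Which pairing of frontier orbitals lies closer in energy? The gap from the HOMO of partner A to the LUMO of partner B at B3LYP-D3(BJ)/def2-SVP, 6.3 eV, is larger than the gap from the HOMO of partner B to the LUMO of partner A at B3LYP-D3(BJ)/def2-SVP, 3.3 eV.

Now the energies: unless the sentence names something else, read every energy as electronic energy at ωB97M-V/def2-TZVP on geometries from B3LYP-D3(BJ)/def2-SVP in the gas phase and every barrier as measured from the complex of the two partners. What does it cost to bend each partner into shape? The electronic distortion energy of partner B at B3LYP-D3(BJ)/def2-SVP in the gas phase, 3.4 kcal/mol, is smaller than that of partner A, 13.1 kcal/mol. The bent partners then meet with an electronic interaction energy of -18.3 kcal/mol between the two distorted partners at the transition state at B3LYP-D3(BJ)/def2-SVP in the gas phase.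

How high is the step? The calculation arrives at a barrier of 6.9 kcal/mol above the complex of the two partners, in electronic energy at ωB97M-V/def2-TZVP//B3LYP-D3(BJ)/def2-SVP in the gas phase. Where does it end? The computed path closes with a reaction energy that comes to -72.9 kcal/mol between the minima at the two ends of the path, in electronic energy at ωB97M-V/def2-TZVP//B3LYP-D3(BJ)/def2-SVP in the gas phase.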